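The forecaster could see the drawn structures and the bonds that change. It could see no number of the calculation. The reaction as drawn is `O(CCO)Cn1c([nH]c(=O)c(C)[c:7]1[CH:5]=[CH2:3])=O.C[N:2](C)[CH2:4]>>C(CO)OCn1[c:7]([CH:5][CH2:3][CH2:4][N:2](C)C)c(C)c(=O)[nH]c1=O`. The change drawn is an attack of a carbon radical on the methylene carbon of a vinyl arene. In the dimethylaminomethyl radical, C4 bears the unpaired electron and is bonded to N2. On the substrate, C3 and C5 form the vinyl group, and C5 is attached to ring carbon C7. C3-C4 is the new bond, and C3-C5 becomes single. The product carries the unpaired electron on C5.

The forecaster reasoned that the lone pair on N2 would make the radical at C4 strongly nucleophilic. It expected the two ring carbonyl groups to make the vinyl group electron-poor. Polar charge transfer from the radical to the alkene should then lower the barrier. The forecaster argued that two effects would work against a very low barrier. The amino group would stabilise the radical, and that stabilisation should be largely lost on addition. The ring methyl group and the substituted ring nitrogen should twist the vinyl group out of the ring plane and weaken conjugation. The forecaster also reasoned that attraction between the partners would add to the apparent barrier. It concluded with one figure that combined a small intrinsic barrier and this attraction. For the geometry, the forecaster judged that the new carbon-carbon bond would make the step clearly exothermic. That release of energy should point to an early transition state. The forming C3-C4 bond should then remain long at the saddle point.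

The zero is the complex of both partners, with gas-phase electronic energy. The origin of the geometries and energies is a neural network potential, OrbMol v2. The computation returns a barrier that comes to 3.7 kcal/mol. The blind guess of 7.0 kcal/mol for the barrier was 3.3 kcal/mol too high. The step as drawn comes with a reaction energy of -22.5 kcal/mol from one end of the path to the other. The start is one located arrangement of the partners, in one conformer, which need not be the lowest.

The geometry locates the changes bond by bond. The optimised partners have C3-C5 at 1.33 Å at the reactant end, C5-C7 at 1.48 Å at the reactant end of the path and N2-C4 at 1.37 Å at the path's reactant end. Set against these stand C3-C5 at 1.49 Å at the path's product end, C5-C7 at 1.38 Å at the product end of the path and N2-C4 at 1.45 Å at the end of the path. The new bond appears as C3-C4 at 1.55 Å in the path's last minimum. Between these two pictures lies the structure with a C3-C5 separation of 1.35 Å in the transition state, C5-C7 at 1.45 Å in the transition state and N2-C4 at 1.36 Å in the transition structure. The bond under formation there appears as C3-C4 at 2.41 Å at the saddle point. The guess of 2.32 Å for C3-C4 turned out 0.09 Å too short. The potential imitates ωB97M-V/def2-TZVPD.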